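In `C[C:8]#[N+:5][C-:10](C1CCC1)[CH:3]=[C:9](C)[CH3:1]>>C/[CH:8]=[N:5]/[C:10](C1CCC1)=[CH:3]\[C:9](C)=[CH2:1]`, a methyl group sits on C8, a cyclobutyl group sits on C10, and C9 bears two methyl groups, one of which has C1 as its carbon and H1 among its hydrogens. As drawn, from left to right, this step is a [1,6] shift of hydrogen from a methyl group, cis to the dipole on the far carbon of the vinyl group, to the nitrile carbon of a C-vinyl nitrile ylide, giving a 2-azatriene. The reactant, `C[C:8]#[N+:5][C-:10]([CH:3]=[C:9](C)[CH3:1])C1CCC1`, is drawn with a positive formal charge on N5 and a negative formal charge on C10; a triple bond joins N5 to the nitrile carbon C8, and C10 is joined to C3, the carbon of the vinyl group that bears one hydrogen. The product, `[CH2:1]=[C:9](C)/[CH:3]=[C:10](\[N:5]=[CH:8]\C)C1CCC1`, has no formal charges, and double and single bonds alternate along C8, N5, C10, C3, C9 and C1. One bond is new on the product side, H1-C8, and one is gone, H1-C1: H1 passes from C1 to C8. C8 has two neighbours in the reactant and three in the product, namely its methyl group, N5 and the former H1. C1-C9 rises to a double bond, which leaves C1 as a methylene end with two hydrogens. C3-C10 rises to a double bond and C9-C3 drops to a single bond. Reaction energies are differences between the reactant and the product, each at its lowest located minimum; the comparison is of electronic energies in the gas phase; the geometries come from B3LYP-D3(BJ)/def2-SVP and stay the same at both levels. For this step the calculation gives a reaction energy of -21.5 kcal/mol at B3LYP-D3(BJ)/def2-SVP and of -25.5 kcal/mol at ωB97M-V/def2-TZVP, a shift of -4.0 kcal/mol. Within the class, over 166 counted steps, the median shift is -4.0 kcal/mol and eight of ten fall between -5.5 kcal/mol and -2.6 kcal/mol; among those counted, this step lies inside that span. With a further step of this class in hand, its reaction energy at B3LYP-D3(BJ)/def2-SVP less 4.0 kcal/mol stands for the one at ωB97M-V/def2-TZVP, give or take 1.5 kcal/mol, that span's farthest reach from its median; such a margin covers the move from one level to the other and says nothing of the error left at the second. On this step -21.5 kcal/mol less 4.0 kcal/mol gives -25.5 kcal/mol, which is the value computed at ωB97M-V/def2-TZVP to the tenth; if the 4.0 kcal/mol is left out, the gap comes to 4.0 kcal/mol.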